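In `C[S@:6](=O)[O:4][CH2:3][C:2](F)=[CH2:1]>>C[S:6](=O)([CH2:1][C:2](F)=[CH2:3])=[O:4]`, C1-S6 has to form and C3-O4 has to break. As drawn, from left to right, this step is a [2,3] rearrangement of an allyl sulfinate to an allyl sulfone. The reactant is drawn with a stereocentre at sulfur: S6 carries a methyl group, a doubly bonded oxygen and O4, the oxygen of the ester link. O4 joins S6 to the methylene carbon C3, and C3 stands on C2, which bears the fluorine atom and is doubly bonded to the terminal methylene carbon C1. The reacting atoms form a ring of five atoms at the saddle point. In the product, C1 is a methylene carbon on S6 through the new bond; C1-C2 drops to a single bond, C2-C3 rises to a double bond, and O4-S6 rises to a double bond, leaving S6 with two doubly bonded oxygens and C3 as the terminal methylene. Gas phase, electronic energies, barriers from the reactant at its lowest located minimum; the geometries come from B3LYP-D3(BJ)/def2-SVP. At B3LYP-D3(BJ)/def2-SVP this step's barrier is 39.1 kcal/mol, at ωB97M-V/def2-TZVP 38.9 kcal/mol: a move by -0.2 kcal/mol. For that change the class's median is +0.7 kcal/mol over 98 steps computed alike; eight of ten lie between -0.7 kcal/mol and +1.6 kcal/mol; this step lies inside that span. The class moves by +0.7 kcal/mol in the median, by less than its allowance; on a single step the median may help or not; what carries over to a next step computed alike is the barrier at B3LYP-D3(BJ)/def2-SVP plus the class's median, with an allowance of 1.4 kcal/mol, as an estimate of the barrier at ωB97M-V/def2-TZVP: eight of ten or more of the counted steps lay inside. Taken as it is, this step's barrier at B3LYP-D3(BJ)/def2-SVP misses the one at ωB97M-V/def2-TZVP by 0.2 kcal/mol; with the median added the sum reads 39.8 kcal/mol and misses by 0.9 kcal/mol: within the allowance; on this step the median added makes the miss larger, not smaller. This step is itself among the 98 steps counted.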